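Look at the groups that sit on the reacting atoms in `C[C:8](=[O:4])[O:3][C@H:6]1CC[CH2:5]1>>C[C:8]([OH:4])=[O:3].C1C[CH:5]=[CH:6]1`.

As drawn, from left to right, this step is an ester pyrolysis (syn elimination of an acid from a carboxylic or carbonic ester).

What is the starting molecule? It is an ester of acetic acid, carried on a ring of four carbons. C8 is the carbonyl carbon: it bears a methyl group, a double bond to O4 and a single bond to O3. O3 links C8 to C6, a ring carbon. What else does C6 carry? It has one hydrogen and two ring neighbours, C5 and a methylene carbon. C5 is itself a ring methylene: it carries H5 and a second hydrogen, and its other ring neighbour is also a methylene carbon. The methyl group on C8 and the two ring carbons beyond C5 and C6 stand outside the bond changes.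

Which bonds change, then? Two bonds break: H5-C5 and C6-O3. One bond forms: H5-O4. Three further bonds change their order: C5-C6 rises to a double bond, O3-C8 rises to a double bond, and C8-O4 drops to a single bond. Which atoms take part? At the saddle point the reacting atoms form a ring of six atoms: H5, O4, C8, O3, C6 and C5.

What comes out? There are two molecules. In acetic acid, `C[C:8](=[O:3])[OH:4]`, O4 now bears the former H5 and O3 is the doubly bonded oxygen on C8. In cyclobutene, `[CH:5]1=[CH:6]CC1`, C5 and C6 each bear one hydrogen and share the new double bond.

Counted from the reactant at its lowest located minimum; in this class one molecule passes through the saddle point; all at B3LYP-D3(BJ)/def2-SVP in the gas phase, the geometries and harmonic frequencies too. The energy that vibrations keep at absolute zero, the zero-point energy, differs between starting point and saddle point: that difference is added. 49.6 kcal/mol in electronic energy, 44.8 kcal/mol with zero-point energy: a correction of -4.8 kcal/mol. Over 208 counted reactions of the class: a median of -4.7 kcal/mol, -5.1 kcal/mol to -4.2 kcal/mol for four in five. For a further reaction of the class: its electronic barrier less 4.7 kcal/mol, margin 0.5 kcal/mol: enough in at least four of five counted reactions. What the median correction gives here, 44.9 kcal/mol, misses the computed 44.8 kcal/mol by 0.1 kcal/mol: inside the margin.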